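Notes on one pair of alkynes, one change between them. Start with the benzyl member's alkyne, `c1ccc(CC[C:6]#[CH:8])cc1`. C8 is the terminal carbon and carries a hydrogen. C6 is the internal carbon and carries the chain: two methylenes, then a phenyl ring. The other alkyne, `Fc1ccccc1C[C:6]#[CH:8]`, also has a methylene on C6, but that single methylene leads straight to a ring with a fluorine ortho to the point of attachment. Both alkynes have a methylene next to C6, and the varied part lies further off, beyond that methylene. The partner in both reactions is `[N-:3]=[N+:2]=[O:9]`.

The benzyl reaction as drawn: `[N-:3]=[N+:2]=[O:9].c1ccc(CC[C:6]#[CH:8])cc1>>c1ccc(CC[c:6]2[n:3][n:2][o:9][cH:8]2)cc1`. Two bonds form, O9-C8 and N3-C6. The atoms C6, N3, N2, O9 and C8 end up in one ring of five atoms.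

The forecaster reasoned that neither group would be conjugated with the triple bond. It reasoned that the fluorinated ring, sitting closer, would pull a little density away from C6 and C8. That pull should slightly disfavour donation from the alkyne into the partner. The benzyl chain was expected to leave its alkyne like any simple terminal alkyne. The forecaster expected the two barriers to come out about the same, with the benzyl barrier marginally the lower.

The setting, unless another is named: electronic energy, ωB97M-V/def2-TZVP//B3LYP-D3(BJ)/def2-SVP, the gas phase, with a barrier measured from the complex of the two partners. On the two barriers, the blind forecast that the two barriers would come out about the same does not hold: the barrier in electronic energy above the complex of the two partners at ωB97M-V/def2-TZVP//B3LYP-D3(BJ)/def2-SVP in the gas phase for the benzyl member, 33.6 kcal/mol, is higher than that for the 2-fluorophenyl member, 31.3 kcal/mol. As for the size of the gap, the blind forecast of 0.4 kcal/mol for the gap between the two barriers in electronic energy above the complex of the two partners at ωB97M-V/def2-TZVP//B3LYP-D3(BJ)/def2-SVP in the gas phase came out 1.9 kcal/mol too small. Member against member, the barrier in electronic energy above the complex of the two partners at ωB97M-V/def2-TZVP//B3LYP-D3(BJ)/def2-SVP in the gas phase of the 2-fluorophenyl member lies 2.3 kcal/mol below that of the benzyl member.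

Now the saddle points. The varied group hangs on the C6 side, and the bond to look at there is N3-C6, then O9-C8 at the other end of the alkyne. How long is each, how far has each come, and how evenly do they go? Bond orders are Wiberg bond orders in the IAO basis, at B3LYP-D3(BJ)/def2-SVP. For these questions, the two members are about the same in the O9-C8 distance, the N3-C6 distance, the mean share of their change in bond order that the two forming bonds have made and the synchronicity, all at the transition state. On the position along the path, the transition state is early in both members.

Next, where the step ends: the reaction energy in electronic energy between the minima at the two ends of the path at ωB97M-V/def2-TZVP//B3LYP-D3(BJ)/def2-SVP in the gas phase for the 2-fluorophenyl member, -43.3 kcal/mol, is lower than that for the benzyl member, -39.4 kcal/mol.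

Last pair of numbers to keep, with the energies taken at the geometry's own method: the benzyl member has a barrier of 29.9 kcal/mol in electronic energy above the complex of the two partners at B3LYP-D3(BJ)/def2-SVP in the gas phase for the benzyl member. The 2-fluorophenyl member has a barrier of 27.4 kcal/mol in electronic energy above the complex of the two partners at B3LYP-D3(BJ)/def2-SVP in the gas phase for the 2-fluorophenyl member.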